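How high is the barrier to turning this urea about its ring-side bond? Here is the drawing: `c1(F)c(F)ccc(c1)-n1cc(Cn2c3c([CH2:1][N:7]([CH2:5]C3)[C:6]([NH:3][c:4]3ccccc3)=[O:2])cn2)nn1` The moving part is C6-N7. C6 carries O2, N3 with its phenyl ring, and N7, and N7 sits in a ring fused to a pyrazole, between the methylenes C5 and C1. What happens here is a turn about the bond from carbon to nitrogen of a urea. A triazole arm ending in a difluorophenyl group hangs off the pyrazole through another methylene. OrbMol v2 (a neural network potential) gave both geometries and energies.

The forecaster saw the drawing, the type of step and a note on the start, and no number. It reasoned that N7 sat almost planar at the start and gave its lone pair to the carbonyl, while N3 pushed into that same carbonyl, only partly held back by the phenyl ring, so each bond carried less double-bond character than in a simple amide and the barrier had to sit well below the amide range. It added that twisting relieved the contacts of one ring methylene with the N3 hydrogen side and of the other with O2, which took a little more off. At the saddle it pictured N7 pyramidalised, with its lone pair roughly perpendicular to the carbonyl system, on the path that avoided lone-pair repulsion with O2. With N7 released, it thought, N3 donated harder, which steadied the saddle and shortened C6-N3. It judged the end states almost equal, as C5 and C1 were both methylenes differing only remotely, and it gave the distant triazole and difluorophenyl arm no real influence. It then committed to one figure for the barrier and one for a single-bond-like axis at the saddle.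

Energy first. Numbers mean gas-phase electronic energy, measured from the starting form. The computation returns a barrier of 6.0 kcal/mol. The path was followed from a single initial conformer. The guess of 10.5 kcal/mol for the barrier was 4.5 kcal/mol too high. End minus start comes to 0.6 kcal/mol, and the two count as level.

On to geometry, the part I want to be able to picture from the drawing. At the saddle point C6-N7 is 1.44 Å; it is 1.38 Å in the first minimum and 1.38 Å in the second minimum. On the axis at the saddle point the forecaster named 1.45 Å, which is 0.01 Å too long. At the saddle point the total of the bond angles around N7 comes to about 330°; it is 358° in the first minimum and 354° in the second minimum.

Then the rest of the urea core. In the first minimum C6-N3 is 1.38 Å, at the transition state 1.36 Å, in the second minimum 1.38 Å. C6-O2 moves from 1.22 Å in the first minimum to 1.21 Å at the saddle point and to 1.22 Å in the second minimum. The tilt about C6-N3, counted from flat, is about 0° at all three points. OrbMol v2 was built to copy ωB97M-V in def2-TZVPD.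

Last come the ring carbons, where I can watch the turn itself. C5 and C1 trade places: C5 is on the side of O2 in the first minimum, C1 in the second minimum. At the transition state the dihedral angle O2-C6-N7-C5 comes to 61°; it is about -15° in the first minimum and about 150° in the second minimum. In the first minimum the dihedral angle O2-C6-N7-C1 is about 180°, at the transition state -62°, in the second minimum about 0°. At the transition state C5 and C1 straddle the carbonyl plane and lean toward O2. Just one of the two ways over the top was calculated.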